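`[CH:1]#[N+:2][CH2-:4].c1ccc(C[CH:3]=[CH2:9])cc1`

Two bonds have to be made here: one from C1 of `[CH:1]#[N+:2][CH2-:4]` and one from C4 of that same molecule, each to a carbon of the double bond in `c1ccc(C[CH:3]=[CH2:9])cc1`. The alkene is the part that gives way: C3-C9 drops to a single bond. Neither pairing breaks a bond outright, and the carbon-nitrogen triple bond of the three-atom reagent is drawn as a double bond in the products.

Look at the ends of each molecule. In the reagent, C1 is a carbon with one hydrogen, triple-bonded to N2, which carries the formal plus charge, and C4 is a methylene end with the formal minus charge. In the alkene, C3 is the inner carbon, the one that holds the benzyl group, and C9 is the bare methylene end. If I want this ring, my whole question is which end meets which.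

There are two ways to pair them. Path 2 is `[CH:1]#[N+:2][CH2-:4].c1ccc(C[CH:3]=[CH2:9])cc1>>c1ccc(C[C@H:3]2[CH:1]=[N:2][CH2:4][CH2:9]2)cc1`: C1-C3 forms and C4-C9 forms. Path 1 is `[CH:1]#[N+:2][CH2-:4].c1ccc(C[CH:3]=[CH2:9])cc1>>c1ccc(C[C@@H:3]2[CH2:4][N:2]=[CH:1][CH2:9]2)cc1`: C1-C9 forms and C4-C3 forms. Both products, `[CH:1]1=[N:2][CH2:4][CH2:9][C@H:3]1Cc1ccccc1` and `[CH:1]1=[N:2][CH2:4][C@@H:3](Cc2ccccc2)[CH2:9]1`, hold a five-membered ring with one carbon-nitrogen double bond and a benzyl group on the ring. They differ in the neighbours of that benzyl-bearing carbon. On path 2, C3 ends up bonded to C1, the carbon of the ring double bond. On path 1, C3 ends up bonded to C4, the ring methylene on nitrogen.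

That leaves several open questions. How far have the two new bonds come at the top of each path? Do they grow at the same pace, or does one run out in front? How high is each barrier, and how wide is the gap between them? And do the two products differ in energy?

Take path 2, where the reagent's C1 goes to the inner carbon of the alkene. The optimised structure has 2.42 Å for C1-C3 and 2.45 Å for C4-C9 at the transition state of path 2. Distances alone say little about how much bond is there, and a measure is needed: the bond orders are of Wiberg's kind, in the IAO basis, at B3LYP-D3(BJ)/def2-SVP. On that measure, C1-C3 has covered 25% of the way to its product bond order at the transition state of path 2, and C4-C9 has covered 26% of the way to its product bond order.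

Path 1 turns the alkene end for end, with C1 going to the methylene end C9. Its optimised structure has 2.39 Å for C1-C9 and 2.47 Å for C4-C3 at the transition state of path 1. Here C1-C9 has covered 26% of the way to its product bond order, and C4-C3 has covered 25% of the way to its product bond order.

Now the heights. Here is the convention: what follows is electronic energy at ωB97M-V/def2-TZVP on geometries from B3LYP-D3(BJ)/def2-SVP in the gas phase, with each barrier counted from the separated molecules, wherever nothing else is named. Setting the two paths side by side, from path 2 to path 1 the barrier in electronic energy above the separated molecules at ωB97M-V/def2-TZVP//B3LYP-D3(BJ)/def2-SVP in the gas phase goes up by 1.5 kcal/mol, from 7.2 kcal/mol to 8.7 kcal/mol. Path 2 is favoured over path 1, of the paths computed.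

Where do the two transition states stand on the way from reactants to products? The transition state is early in both paths. Then comes the balance between the new bonds on each path. At the transition state of path 2, C4-C9 and C1-C3 are about equally far along, and C1-C9 and C4-C3 are about equally far along at the transition state of path 1. In plain distance, C4-C3 at the transition state of path 1, 2.47 Å, is longer than C1-C9, 2.39 Å.

Next I turn to the far end of each path, the two ring products. The reaction energy in electronic energy between the separate, relaxed molecules of the two sides at ωB97M-V/def2-TZVP//B3LYP-D3(BJ)/def2-SVP in the gas phase on path 2, -76.4 kcal/mol, and that on path 1, -77.0 kcal/mol, are about the same.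

One more pair of numbers remains, from the method that produced the geometries. The barrier in electronic energy above the separated molecules at B3LYP-D3(BJ)/def2-SVP in the gas phase on path 1, 5.8 kcal/mol, is higher than that on path 2, 4.4 kcal/mol.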